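`CC(C)C[C@H:7]([O:9][CH:5]=[CH2:6])[CH:3]=[CH2:1]`

We begin with the ring of six atoms in which the bonds change: O9, C5, C6, C1, C3 and C7, in the reaction on our board, `CC(C)C[C@H:7]([O:9][CH:5]=[CH2:6])[CH:3]=[CH2:1]>>CC(C)C/[CH:7]=[CH:3]\[CH2:1][CH2:6][CH:5]=[O:9]`. As drawn, from left to right, this step is a Claisen-type [3,3]-sigmatropic rearrangement of an allyl vinyl or allyl aryl ether, sulfide or amine. Let us walk round that ring. O9 is bonded to C7 and to C5, C5 carries a double bond to C6, and C7 is bonded to C3, which carries a double bond to C1. The branched alkyl chain on C7 stays outside the ring. C6-C1 forms and O9-C7 breaks. C5-O9 rises to a double bond and C7-C3 rises to a double bond. C6-C5 drops to a single bond and C3-C1 drops to a single bond. What we get is an open chain with an aldehyde at one end and a double bond between C7 and C3. In the calculation, the transition state has the six reacting atoms in a boat.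

Two questions now stand on the board. How high is this saddle point above the reactant? And which number do we mean when we quote that height, given that one saddle point carries several?

The level is ωB97M-V/def2-TZVP//B3LYP-D3(BJ)/def2-SVP in the gas phase and the energies are given in electronic energy, unless something else is named; a barrier is counted from the reactant at its lowest located minimum. On that convention we have a 37.7 kcal/mol barrier in electronic energy above the reactant at its lowest located minimum at ωB97M-V/def2-TZVP//B3LYP-D3(BJ)/def2-SVP in the gas phase.

Now we walk through the kinds of energy one at a time, starting from this bare electronic number. Zero-point energy is the vibrational energy that a molecule keeps even in its lowest vibrational state. With that term in place, the saddle point carries a 36.4 kcal/mol barrier in electronic energy with zero-point energy above the reactant at its lowest located minimum at ωB97M-V/def2-TZVP//B3LYP-D3(BJ)/def2-SVP in the gas phase. Going from electronic energy to electronic energy with zero-point energy at B3LYP-D3(BJ)/def2-SVP in the gas phase lowers the barrier, counted from the reactant at its lowest located minimum, by 1.3 kcal/mol. Where does enthalpy put us? Enthalpy brings us to a 36.0 kcal/mol barrier in enthalpy above the reactant at its lowest located minimum at ωB97M-V/def2-TZVP//B3LYP-D3(BJ)/def2-SVP in the gas phase. Going from electronic energy to enthalpy at B3LYP-D3(BJ)/def2-SVP in the gas phase lowers the barrier, counted from the reactant at its lowest located minimum, by 1.7 kcal/mol. Then we pass to free energy, where the harmonic treatment has a 37.3 kcal/mol barrier in free energy (harmonic, 1 atm) above the reactant at its lowest located minimum at ωB97M-V/def2-TZVP//B3LYP-D3(BJ)/def2-SVP in the gas phase. Going from electronic energy to free energy (harmonic, 1 atm) at B3LYP-D3(BJ)/def2-SVP in the gas phase moves the barrier, counted from the reactant at its lowest located minimum, by 0.4 kcal/mol, which counts as about the same.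

How does the treatment of the low modes enter? Grimme's handling of them gives a 37.0 kcal/mol barrier in free energy (low modes after Grimme, 1 atm) above the reactant at its lowest located minimum at ωB97M-V/def2-TZVP//B3LYP-D3(BJ)/def2-SVP in the gas phase. And the standard state? With the molar standard state, the harmonic treatment gives a 37.3 kcal/mol barrier in free energy (harmonic, 1 M) above the reactant at its lowest located minimum at ωB97M-V/def2-TZVP//B3LYP-D3(BJ)/def2-SVP in the gas phase. Grimme's handling of the low modes, with that standard state, gives a 37.0 kcal/mol barrier in free energy (low modes after Grimme, 1 M) above the reactant at its lowest located minimum at ωB97M-V/def2-TZVP//B3LYP-D3(BJ)/def2-SVP in the gas phase.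

Where does the step lead? The path ends with a reaction energy of -20.0 kcal/mol in electronic energy between the minima at the two ends of the path at B3LYP-D3(BJ)/def2-SVP in the gas phase. The step has a reaction energy of -19.8 kcal/mol in electronic energy between the minima at the two ends of the path at ωB97M-V/def2-TZVP//B3LYP-D3(BJ)/def2-SVP in the gas phase.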